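Seeing `C/[N:2]=[N+:7](\C)[N-:9]C(=O)CC#N.Br[C:3]#[CH:1]>>C[N:2]1[N:7](C)[N:9](C(=O)CC#N)[CH:1]=[C:3]1Br`, the forecaster reasoned that the carbonyl of the acyl group on N9 would drain the formal negative charge of that atom into the amide system. N9 should then be the less nucleophilic end of the nitrogen chain, and the bond it forms should lag. The forecaster reasoned that N2 would be the more electron-rich end, with only a methyl group on it. Inductive pull from the bromine was thought to make C3 the more electrophilic end of the triple bond. The forecaster expected N2-C3 to be noticeably shorter than N9-C1 at the saddle point, and it expected N9-C1 to be still fairly long there. The height of the barrier should depend on the dipole and on the alkyne alike. The forecaster argued that the acyl group would lower the highest occupied orbital of the dipole. The bromine should activate the alkyne only modestly, and the alkyne should pay the usual penalty for bending its linear geometry. The forecaster concluded that the barrier would be set by these costs and by the distortion of both partners. The forecaster judged that this distortion would be enough to make the transition state central.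

The step drawn here, read from left to right, is a 1,3-dipolar cycloaddition of an azimine to an alkyne. Partner A is `C/[N:2]=[N+:7](\C)[N-:9]C(=O)CC#N`, which bears N2, N7 and N9, and partner B is `[CH:1]#[C:3]Br`, which bears C1 and C3. Read off the drawing, N2 and N9 are the two ends of the nitrogen chain and N7 stands between them. N2 and N7 each bear a methyl group, N7 carries the formal positive charge, and N9 carries the formal negative charge and the acyl group with its cyano end. C3 bears the bromine and C1 bears the hydrogen. Two bonds form, N2-C3 and N9-C1, and the product holds a ring of five atoms: N2, N7, N9, C1 and C3. N2-N7 drops to a single bond, and C3-C1 stands as a double bond in the product.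

The path runs in one stage, and along the path N9-C1 and N2-C3 change together. Geometry at the saddle point comes next. The optimised structure has an N2-C3 distance of 2.18 Å at the transition state, and the forecast of 2.15 Å for N2-C3 was 0.03 Å too short, which counts as a hit. The other new bond stands at an N9-C1 distance of 2.16 Å, and the forecast of 2.40 Å for N9-C1 was 0.24 Å too long. The path closes with an N2-C3 distance of 1.40 Å at the product end of the path and an N9-C1 distance of 1.43 Å.

For the bonding, bond orders are Wiberg bond orders in the IAO basis and charges are IAO charges, at B3LYP-D3(BJ)/def2-SVP. The two new bonds carry a bond order of 0.32 for N2-C3 at the transition state and a bond order of 0.30 for N9-C1. Beside these stand a bond order of 1.36 for N2-N7, a bond order of 1.24 for N7-N9 and a bond order of 2.47 for C3-C1. How far have the new bonds come? N2-C3 has made 29% of its change in bond order, and N9-C1 has made 30% of its change in bond order. The two forming bonds have made 29% of their change in bond order on average. At the transition state, N9-C1 and N2-C3 are about equally far along. On the position of the saddle point along the path, the blind forecast that the transition state would be central does not hold: the transition state is early.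

The orbitals of the separate partners are the next point. Partner A shows the HOMO of partner A at -6.9 eV at B3LYP-D3(BJ)/def2-SVP and the LUMO of partner A at -2.3 eV at B3LYP-D3(BJ)/def2-SVP. Partner B shows the HOMO of partner B at -7.4 eV at B3LYP-D3(BJ)/def2-SVP and the LUMO of partner B at 0.0 eV at B3LYP-D3(BJ)/def2-SVP. The gap from the HOMO of partner A to the LUMO of partner B at B3LYP-D3(BJ)/def2-SVP, 6.9 eV, is larger than the gap from the HOMO of partner B to the LUMO of partner A at B3LYP-D3(BJ)/def2-SVP, 5.2 eV. At the transition state, partner A has given up 0.03 e of charge at the transition state, and partner B has taken up 0.03 e of charge at the transition state.

For the energies, unless something else is named, an energy here is an electronic energy at ωB97M-V/def2-TZVP on geometries from B3LYP-D3(BJ)/def2-SVP in the gas phase, and a barrier is counted from the separated molecules. Reshaping the partners costs energy. The electronic distortion energy of partner A at B3LYP-D3(BJ)/def2-SVP in the gas phase, 8.9 kcal/mol, is smaller than that of partner B, 11.2 kcal/mol. Against these costs stands an electronic interaction energy of -14.7 kcal/mol between the two distorted partners at the transition state at B3LYP-D3(BJ)/def2-SVP in the gas phase. The 8.9 kcal/mol of electronic energy to distort partner A, the 11.2 kcal/mol of electronic energy to distort partner B and the electronic interaction energy of -14.7 kcal/mol between them add up to the barrier of 5.4 kcal/mol in electronic energy above the separated molecules at B3LYP-D3(BJ)/def2-SVP in the gas phase. Over the whole step the calculation has a reaction energy in electronic energy between the separate, relaxed molecules of the two sides at ωB97M-V/def2-TZVP//B3LYP-D3(BJ)/def2-SVP in the gas phase that comes to -65.1 kcal/mol. The climb itself comes out as a 10.9 kcal/mol barrier in electronic energy above the separated molecules at ωB97M-V/def2-TZVP//B3LYP-D3(BJ)/def2-SVP in the gas phase. The blind forecast of 21.0 kcal/mol for the barrier in electronic energy above the separated molecules at ωB97M-V/def2-TZVP//B3LYP-D3(BJ)/def2-SVP in the gas phase was 10.1 kcal/mol too high.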